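`CC/[N:9]=[CH:3]/[N:5](C)[C:4](C)=O>>CC[N:9](/[CH:3]=[N:5]/C)[C:4](C)=O`

`CC/[N:9]=[C:3](\COC(C)=O)[N:5](C)[C:4](C)=O>>CC[N:9](/[C:3](COC(C)=O)=[N:5]/C)[C:4](C)=O`

The pair shown is made of two reactions of a single class: from left to right as drawn, a 1,3-shift of an acyl group between the two nitrogens of an amidine each time.

Both members share one frame: an amidine carbon, C3, standing between two nitrogens, N5 with a methyl group and N9 with an ethyl group, plus an acetyl group whose carbonyl carbon is C4. On the left-hand side of each reaction, the acetyl group is on the methyl-bearing nitrogen: C4 is bonded to N5, and N9 is double-bonded to C3. On the right-hand side, the acetyl group is on the ethyl-bearing nitrogen: C4 is bonded to N9, and N5 is double-bonded to C3. In both members the new bond is C4-N9, and C4-N5 is lost. N5-C3 rises to a double bond, and C3-N9 drops to a single bond. The one group that is changed is the group on C3: a hydrogen atom in the hydrogen member, and in the acetoxymethyl member an acetoxymethyl group, joined to C3 through its methylene carbon. On both sides of each reaction that group stands on C3, an atom whose bonds change, and next to N5 and N9.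

A difference of 1.0 kcal/mol or less is too close to call; above that, the lower reaction energy is the more negative or less positive one; what is compared throughout is the reaction energy at B3LYP-D3(BJ)/def2-SVP in the gas phase; the structures of reactants and products were optimised once, at B3LYP-D3(BJ)/def2-SVP, and their harmonic frequencies come from that level too; right-hand side less left-hand side, taken between the reactant and the product, each at its lowest located minimum: that is either member's reaction energy; the zero-point-corrected energy of a molecule is its electronic energy together with what its harmonic vibrations hold at absolute zero.

In electronic energy the hydrogen member shows a reaction energy of -0.1 kcal/mol, the acetoxymethyl member one of -1.1 kcal/mol; neither is named as the lower, since 1.0 kcal/mol is too close to call.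

The reaction energies in the zero-point-corrected energy are 0.0 kcal/mol (the hydrogen member) and -1.2 kcal/mol (the acetoxymethyl member); the difference comes to 1.2 kcal/mol, and the lower value belongs to the acetoxymethyl member.

The acetoxymethyl member's reaction energy less the hydrogen member's equals the energy of an exchange on paper, in which the acetoxymethyl member's reaction runs forwards and the hydrogen member's backwards.

From electronic energy to the zero-point-corrected energy, +0.1 kcal/mol is the shift of the hydrogen member's reaction energy and -0.1 kcal/mol that of the acetoxymethyl member's; the difference reads -1.0 kcal/mol in electronic energy and -1.2 kcal/mol in the zero-point-corrected energy and so changes by 0.2 kcal/mol.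

Within the class (68 counted pairs from 62 reactions), 0.3 kcal/mol is the median size of a difference's change, 0.4 kcal/mol that of a reaction energy's shift; in eight pairs out of ten the change is 0.4 kcal/mol or less; a lower member can be named in electronic energy in 41 pairs: in the zero-point-corrected energy the same member is lower in 37, the other in none, and the call is too close in 4; this pair was itself counted.

If a further pair from the class is to be judged, take the difference as it stands in electronic energy and use that value in the zero-point-corrected energy: eight pairs out of ten stay within 0.4 kcal/mol; of the 41 ranked pairs the ranking survives in 37; one reaction energy alone shifts by 0.4 kcal/mol in the median, more than the 0.3 kcal/mol of a difference but short of double; what is measured is the change of the kind of energy, not the error of the harmonic treatment.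

Held against that rule, this pair's difference changes by 0.2 kcal/mol, within the rule's 0.4 kcal/mol; in electronic energy no lower member can be named, while in the zero-point-corrected energy the acetoxymethyl member lies lower.

How often such an estimate holds was counted on some computed cases of the class; for further cases it may hold less often.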